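How high is the barrier for `CCOC(=O)[C:4]#[N+:2][O-:7].CCO[C:3]#[CH:9]>>CCOC(=O)[c:4]1[n:2][o:7][cH:9][c:3]1OCC`, and what does its transition state look like?

Seeing only these structures, the forecaster reasoned that two new sigma bonds would be paid for with pi bonds and that the ring closure should run strongly downhill.

As drawn, from left to right, this step is a 1,3-dipolar cycloaddition of a nitrile oxide to an alkyne.

Let us read the drawing carefully, because everything rests on it. Partner A is `CCOC(=O)[C:4]#[N+:2][O-:7]`, which bears N2, C4 and O7, and partner B is `[CH:9]#[C:3]OCC`, which bears C3 and C9. In partner A, C4 carries the ester group and is triple-bonded to N2, and N2 carries O7, with a positive formal charge on N2 and a negative one on O7. In partner B, C3 carries the ethoxy group and is triple-bonded to C9, which bears a hydrogen. C4 joins C3 and O7 joins C9, so a five-membered ring closes. That ring holds C4, N2, O7, C9 and C3, with the ester group still on C4 and the ethoxy group still on C3.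

Now back to the forecaster, starting with the barrier. The forecaster reasoned that the ester group would withdraw electron density and make C4 the electrophilic end of the dipole. It also expected the ethoxy group to donate into the triple bond, which would make C9 the nucleophilic end of the alkyne. The forecaster judged the pairing of C4 with C3 and O7 with C9 to be polarity-mismatched, since the electron-rich alkyne carbon would go to the dipole oxygen. Orbital overlap and the pairing of the two partners should still help the reaction along. The mismatch should cost energy against the opposite orientation, so the forecaster concluded that the barrier would carry that extra cost.

The shape of the transition state came next. The forecaster concluded that so strongly downhill a ring closure should have an early transition state with both forming bonds still long. It expected the carbon-carbon bond to run a little ahead of the oxygen-carbon bond, so C4-C3 should be somewhat shorter than O7-C9. It also reasoned that the ethoxy group would leave that unchanged, since the mismatched polarity would give no strong drive at a single site.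

Now for the calculation, and we will take it one question at a time. How many stages does the path take? Along the path the bonds change in one stage.

Next, the two new bonds. The optimised structure has C4-C3 at 2.23 Å at the transition state, and the forecast of 2.18 Å for C4-C3 was 0.05 Å too short, which counts as a hit. At the oxygen end of the new ring, the structure shows O7-C9 at 2.36 Å, and the forecast of 2.32 Å for O7-C9 was 0.04 Å too short, which counts as a hit. For comparison, the finished ring has C4-C3 at 1.44 Å at the product end of the path and O7-C9 at 1.35 Å.

Lengths alone leave open how far the bonding has come, so we need a measure for it: bond orders are Wiberg bond orders in the IAO basis and charges are IAO charges, at B3LYP-D3(BJ)/def2-SVP. The new bonds stand at a bond order of 0.26 for C4-C3 at the transition state and a bond order of 0.20 for O7-C9. Inside the two partners the computed values are a bond order of 1.49 for N2-O7, a bond order of 2.06 for C4-N2 and a bond order of 2.47 for C3-C9. As for progress, C4-C3 has covered 22% of the way to its product bond order, and O7-C9 has covered 18% of the way to its product bond order. The two forming bonds have made 20% of their change in bond order on average, with a synchronicity of 0.89 at the transition state. The blind forecast that the transition state would be early holds: the transition state is early.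

That leaves the energies you asked about. Unless the sentence names something else, read every energy as electronic energy at ωB97M-V/def2-TZVP on geometries from B3LYP-D3(BJ)/def2-SVP in the gas phase and every barrier as measured from the complex of the two partners. The whole step comes with a -81.9 kcal/mol reaction energy at ωB97M-V/def2-TZVP//B3LYP-D3(BJ)/def2-SVP in the gas phase, in electronic energy, between the minima at the two ends of the path.

Look at the frontier orbitals before the barrier. Partner B has the HOMO of partner B at -6.5 eV at B3LYP-D3(BJ)/def2-SVP, and partner A has the LUMO of partner A at -1.8 eV at B3LYP-D3(BJ)/def2-SVP. The other pairing uses the HOMO of partner A at -7.6 eV at B3LYP-D3(BJ)/def2-SVP and the LUMO of partner B at 1.3 eV at B3LYP-D3(BJ)/def2-SVP. The gap from the HOMO of partner B to the LUMO of partner A at B3LYP-D3(BJ)/def2-SVP, 4.7 eV, is smaller than the gap from the HOMO of partner A to the LUMO of partner B at B3LYP-D3(BJ)/def2-SVP, 8.9 eV.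

Reaching the transition state costs each partner energy. The electronic distortion energy of partner B at B3LYP-D3(BJ)/def2-SVP in the gas phase, 7.5 kcal/mol, is smaller than that of partner A, 16.7 kcal/mol. Against that stands an electronic interaction energy of -12.3 kcal/mol between the two distorted partners at the transition state at B3LYP-D3(BJ)/def2-SVP in the gas phase. The 16.7 kcal/mol of electronic energy to distort partner A, the 7.5 kcal/mol of electronic energy to distort partner B and the electronic interaction energy of -12.3 kcal/mol between them add up to the barrier of 11.9 kcal/mol in electronic energy above the separated molecules at B3LYP-D3(BJ)/def2-SVP in the gas phase.

So we arrive at your question. The calculation gives a barrier of 21.1 kcal/mol at ωB97M-V/def2-TZVP//B3LYP-D3(BJ)/def2-SVP in the gas phase, in electronic energy, above the complex of the two partners, and the blind forecast of 13.5 kcal/mol for the barrier in electronic energy above the complex of the two partners at ωB97M-V/def2-TZVP//B3LYP-D3(BJ)/def2-SVP in the gas phase was 7.6 kcal/mol too low.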